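`COC(=O)[CH:9]=[N+:5]=[N-:6].C/[N:1]=[CH:4]/CCC#N`

I start with the ring in which the bonds change. It has five atoms: C9, N5, N6, N1 and C4. I want the whole step in view before I do anything with them. The step as drawn is `COC(=O)[CH:9]=[N+:5]=[N-:6].C/[N:1]=[CH:4]/CCC#N>>COC(=O)[C@@H:9]1[N:5]=[N:6][N:1](C)[C@H:4]1CCC#N`. The step drawn here, read from left to right, is a 1,3-dipolar cycloaddition of a diazo compound to an imine.

Now I read the partners. C9 carries the ester group and one hydrogen. C9 is double-bonded to N5, and N5 is double-bonded to N6. N5 has the formal plus charge, N6 the formal minus. These three atoms are one part of the ring. The other part is C4 and N1, joined by a double bond. N1 carries a methyl group. C4 carries one hydrogen and a chain of two methylene groups that ends in the cyano group.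

Now the product side. Two bonds form: C9-C4 and N6-N1. C9-N5 drops to a single bond. C4-N1 drops to a single bond. The drawn product has a double bond between N5 and N6. I trace the new ring around: C9 to N5, N5 to N6, N6 to N1, N1 to C4, C4 back to C9. The drawn product holds a ring of five atoms. C9 and C4 are its two stereocentres. The ester group and the cyano group stand outside the ring. No hydrogen moves.

I hold three things open: where the transition state lies, how high it stands, and how far the bond changes have come there. I fix my terms now. Energies are given in electronic energy at B3LYP-D3(BJ)/def2-SVP in the gas phase, unless something else is named, and a barrier is counted from the complex of the two partners. The charges are IAO charges and the bond orders are of Wiberg's kind, in the IAO basis.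

I watch two gaps along the path: C9-C4 and N6-N1. At 4% of the stretch of the path in which the bonds change the electronic energy at B3LYP-D3(BJ)/def2-SVP in the gas phase is 13.9 kcal/mol above the complex of the two partners, with C9-C4 at 2.53 Å (bond order 0.08), N6-N1 at 2.50 Å (0.05).

Where does the transition state lie? The transition state lies at 42% of the stretch of the path in which the bonds change. How high does it stand? The calculation gives a 28.2 kcal/mol barrier in electronic energy above the complex of the two partners at B3LYP-D3(BJ)/def2-SVP in the gas phase. Beside that stands a 29.3 kcal/mol barrier in electronic energy above the complex of the two partners at ωB97M-V/def2-TZVP//B3LYP-D3(BJ)/def2-SVP in the gas phase. How far have the bond changes come at that point? Judged by how far the bond changes have come at the transition state, 41% on average (under 40% early, over 60% late), the transition state is central; the per cent of the stretch says where it lies on the way, which is another measure. Along the path the bonds change in one stage.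

The ester group has a shape word at the transition state: s-trans. Its carbonyl oxygen lies on the side of its bond to C9 away from the double bond C9-N5.

I go on along the path and return to C9-C4 and N6-N1. At 74% of the stretch of the path in which the bonds change the electronic energy at B3LYP-D3(BJ)/def2-SVP in the gas phase is 13.0 kcal/mol above the complex of the two partners, with C9-C4 at 1.63 Å (bond order 0.90), N6-N1 at 1.78 Å (0.76). The point at 74% of that stretch is not the path's end: its energy stands 19.3 kcal/mol above the minimum at the product end of the path. The step as a whole comes out with a -6.3 kcal/mol reaction energy in electronic energy between the minima at the two ends of the path at B3LYP-D3(BJ)/def2-SVP in the gas phase.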